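A: Here is the reactant, `C=CC(C)(C)[N+](=C)[O-]`, and with labels the whole step is `C=C[C:9](C)([N+:5]([O-:8])=[CH2:3])[CH3:2]>>[OH:8][N:5]=[CH2:3].C=C[C:9](C)=[CH2:2]`. On seeing the structures, the forecaster thought of O8 as a base built into the molecule, one that could reach H2 on the methyl carbon C2.

B: What do the drawings themselves say?

A: C9 carries N5, a vinyl group and two methyl groups. O8 bears the formal negative charge and N5 the positive one. O8-H2 forms, C2-H2 breaks and C9-N5 breaks. The products are `[CH2:3]=[N:5][OH:8]` and `C=C[C:9](=[CH2:2])C`. The reacting atoms O8, N5, C9, C2 and H2 make a ring of five atoms at the transition state.

B: How did the forecaster arrive at a height for the barrier?

A: The forecaster reasoned by analogy with eliminations from amine oxides, which it thought to need heating. It expected the substrate to bring that height down somewhat. The forecaster argued that C9 would be left as a well stabilised centre once N5 departs. It also expected the new double bond to be conjugated with the vinyl group, and it thought that some of this stabilisation would be felt at the transition state.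

B: Anything on the other side of the balance?

A: The forecaster judged the methyl hydrogens not to be acidic, and it thought the new bond from oxygen to hydrogen would be weak beside the one given up. It weighed the two sides and guessed a value a little under its first estimate.

B: And the look of the transition state?

A: The forecaster pictured a central one, with C2-H2 stretched and C9-N5 elongated to what it thought of as roughly half-broken.

The saddle point and the energies are the RGD1 data set's: electronic energies at B3LYP-D3/TZVP in the gas phase, each side as the set optimised it, each molecule on its own. The set assigned the saddle point to this reaction with a trained classifier and reports no path followed from it at a DFT level. Bond orders (Wiberg, IAO basis) and IAO charges are ours, at B3LYP-D3(BJ)/def2-SVP on the set's geometries.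

B: The hydrogen transfer, then. Where does H2 sit?

A: The optimised saddle point has a C2-H2 distance of 1.31 Å at the transition state and an O8-H2 distance of 1.30 Å. On the carbon side of that transfer, the forecast of 1.35 Å for C2-H2 is 0.04 Å longer than the calculated value and counts as a hit.

B: What about the bond from C9 to nitrogen?

A: The same structure shows a C9-N5 distance of 2.26 Å. For this bond, the forecast of 2.05 Å for C9-N5 is 0.21 Å shorter than the calculated value.

B: Do the bond orders set the two breaking bonds apart?

A: Side by side, the bond order of C9-N5 at the transition state, 0.24, is smaller than that of C2-H2, 0.49. The forming bond has a bond order of 0.39 for O8-H2 at the transition state.

B: How far has each bond come, as a share of its change?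

A: For the hydrogen, C2-H2 has made 48% of its change in bond order, and O8-H2 has made 44% of its change in bond order. C9-N5 has made 72% of its change in bond order. C9-N5 is further along than C2-H2 at the transition state.

B: And the mean over the three?

A: On average the three forming and breaking bonds stand at 55% of their change in bond order at the transition state. As to where the saddle point stands between the two sides, the blind forecast that the transition state would be central holds: the saddle point is central.

B: Now the energies. What of the two sides?

A: The step comes out with an 8.3 kcal/mol reaction energy. The back reaction has a reverse barrier above the separate products that comes to 20.1 kcal/mol.

B: How high is the forward climb?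

A: The calculation finds a barrier of 28.5 kcal/mol above the reactant. The blind forecast of 28.0 kcal/mol for the barrier lies 0.5 kcal/mol under the calculated value and counts as a hit.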